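In the step `Br[C:7]([CH:4]=[C:10]=[O:9])=[O:8].C[C:5](C(F)(F)F)=[O:6]>>C[C@:5]1(C(F)(F)F)[O:8][C:7](Br)=[CH:4][C:10](=[O:9])[O:6]1`, bromine and the oxygen O8 sit on C7, while a methyl group, a trifluoromethyl group and the oxygen O6 sit on C5. As drawn, from left to right, this step is a [4+2] cycloaddition of an alpha-oxoketene with a carbonyl compound to a 1,3-dioxin-4-one. One molecule, `[O:9]=[C:10]=[CH:4][C:7](=[O:8])Br`, is a ketene that also carries an acyl bromide: C10 is the ketene carbon, doubly bonded to O9 and to C4, and C4 bears one hydrogen and links C10 to the carbonyl carbon C7. The other molecule, `C[C:5](=[O:6])C(F)(F)F`, is trifluoroacetone, a ketone in which C5 is doubly bonded to O6 and bears no hydrogen. The chain O8, C7, C4, C10 of the ketene offers O8 and C10 as its two ends, and the pair C5 and O6 of the ketone bridges those ends. Two bonds form: O8-C5 joins the acyl oxygen to the ketone carbon, and C10-O6 joins the ketene carbon to the ketone oxygen. Within the two molecules, O8-C7 drops to a single bond, C4-C10 drops to a single bond and C5-O6 drops to a single bond, while C7-C4 rises to a double bond. No bond to bromine, to the methyl group or to the trifluoromethyl group is among those that change. The product, `C[C@@:5]1(C(F)(F)F)[O:6][C:10](=[O:9])[CH:4]=[C:7](Br)[O:8]1`, holds a new six-membered ring of C5, O8, C7, C4, C10 and O6. In that ring C5 now bears two oxygens beside its methyl and trifluoromethyl groups and is a stereocentre as drawn, C7 bears bromine and the ring oxygen O8, C4 bears its hydrogen, and C10 is a carbonyl carbon with O9 outside the ring and O6 within it. On geometries from B3LYP-D3(BJ)/def2-SVP throughout: electronic energies in the gas phase, with barriers from the separated molecules. Between B3LYP-D3(BJ)/def2-SVP and B3LYP-D3(BJ)/def2-TZVP this step's barrier moves by +5.7 kcal/mol: from 2.1 kcal/mol to 7.8 kcal/mol. In its class, 43 steps computed alike, the same change comes to +4.5 kcal/mol in the median and to between +3.7 kcal/mol and +5.3 kcal/mol in eight of ten: this step lies over the upper end of that span. The barrier at B3LYP-D3(BJ)/def2-SVP with the class's median added came within 0.8 kcal/mol of the barrier at B3LYP-D3(BJ)/def2-TZVP in eight of ten or more of these steps: allow for as much on a next step of the class. This step's own sum, 6.6 kcal/mol, misses its barrier at B3LYP-D3(BJ)/def2-TZVP by 1.2 kcal/mol: more than the allowance.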